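Take the reaction as drawn, `Clc1cccc(/[CH:5]=[S+:9]/[O-:6])c1.C[C:7]#[C:1]C(F)F>>C[C:7]1=[C:1](C(F)F)[C@H:5](c2cccc(Cl)c2)[S:9][O:6]1`, and look at which groups sit on or next to the reacting atoms. The step drawn here, read from left to right, is a 1,3-dipolar cycloaddition of a sulfine (a thiocarbonyl oxide) to an alkyne.

Start with the sulfine, `[O-:6]/[S+:9]=[CH:5]/c1cccc(Cl)c1`. What sits on its carbon, C5? One hydrogen and a phenyl ring, and that ring carries a chlorine meta to C5. C5 is joined by a double bond to S9, and S9 carries O6. As drawn, S9 has a formal positive charge and O6 a formal negative charge. The three-atom unit therefore has C5 at one end and O6 at the other.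

Now the alkyne, `C[C:7]#[C:1]C(F)F`. Which atoms carry the triple bond? C7 and C1. C7 bears a methyl group. C1 bears a difluoromethyl group, a carbon with one hydrogen and two fluorines. Neither alkyne carbon has a hydrogen of its own.

Which end of the sulfine meets which alkyne carbon? The labels tell you: C5 meets C1, the carbon with the difluoromethyl group, and O6 meets C7, the carbon with the methyl group. Two bonds form, C5-C1 and O6-C7. C5-S9 drops to a single bond, and C1-C7 drops from a triple to a double bond.

What is new in the product, `C[C:7]1=[C:1](C(F)F)[C@H:5](c2cccc(Cl)c2)[S:9][O:6]1`? A five-membered ring of C7, C1, C5, S9 and O6, with its double bond between C7 and C1 and with no formal charges. C5 is now a stereocentre, holding its hydrogen and its aryl group within the ring, and C7 now bears O6 beside its methyl group.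

Geometries from B3LYP-D3(BJ)/def2-SVP; on them electronic energies in the gas phase, barriers from the complex of the two partners. At B3LYP/def2-SVP this step's barrier is 19.7 kcal/mol, at B3LYP-D3(BJ)/def2-SVP 16.0 kcal/mol: a move by -3.7 kcal/mol. Among the 45 steps of its class computed alike the median move is -2.6 kcal/mol; between -4.0 kcal/mol and -1.4 kcal/mol lie eight of ten: this step lies inside that span. The barrier at B3LYP/def2-SVP with the class's median added came within 1.4 kcal/mol of the barrier at B3LYP-D3(BJ)/def2-SVP in eight of ten or more of these steps: allow for as much on a next step of the class. For this step the sum is 17.1 kcal/mol and the barrier at B3LYP-D3(BJ)/def2-SVP 16.0 kcal/mol: 1.1 kcal/mol apart, within the allowance; without the median added the miss is 3.7 kcal/mol; this step is one of the 45 steps counted.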